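Student: What happens when the substrate meets the fluorophenyl nitrile oxide in `c1c(Cc2c3c(c(n(n2)C[CH:1]=[CH2:7])=O)cccc3)ccc(Cl)c1.[N+:9]([O-:6])#[C:3]c1ccc(cc1)F>>n1(c(c2c(cccc2)c(n1)Cc1ccc(Cl)cc1)=O)C[C@H:1]1[O:6][N:9]=[C:3]([CH2:7]1)c1ccc(cc1)F`, and how high is the barrier?

Tutor: Begin with the groups on the reacting atoms. C7 is the terminal methylene end of the double bond and carries only hydrogens. C1 is the other carbon of that double bond, and it bears a methylene group that links it to a ring nitrogen. In the other molecule, C3 bears the fluorophenyl ring and is triply bonded to N9, which carries a positive formal charge. O6 sits on N9 and carries a negative formal charge.

The reaction is a cycloaddition of a nitrile oxide to a terminal alkene.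

Two bonds form, C7-C3 and C1-O6. C7-C1 turns into a single bond, and C3-N9 is drawn as a double bond in the product. A five-membered ring closes.

The forecaster had the drawings, the changing bonds, the method and what was asked, and no number. The forecaster reasoned that much of the barrier would come from bending the linear dipole. It expected early bonding to offset part of that cost. The forecaster assumed that contacts between the partners would be partly lost at the saddle point. That loss should raise the barrier. The forecaster reasoned that the carbon-carbon bond should be the further formed because C3 would attack the terminal carbon and this bond would carry most of the orbital overlap. It expected the oxygen bond to the more substituted C1 to be the less formed.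

Now for the numbers.

Behind both geometries and energies stands OrbMol v2, which is a neural network potential. The potential imitates ωB97M-V/def2-TZVPD. A small network trained on similar steps at the potential's target DFT level corrected geometries and energies alike.

The measure is gas-phase electronic energy, from the partners' complex. GFN2-xTB supplied both the charges and the Wiberg bond orders.

Look at the forming bonds: the optimised structure has lengths of 2.17 Å for C7-C3 and 2.32 Å for C1-O6 at the transition state. The forecast of 2.22 Å for C7-C3 turned out 0.05 Å too long. On the oxygen side, the guess of 2.40 Å for C1-O6 proved 0.08 Å too long.

In bond orders, the same structure has a C7-C3 bond order of 0.27 and a C1-O6 bond order of 0.18. Alongside these, the calculation shows a C7-C1 bond order of 1.70, a C3-N9 bond order of 2.05 and an N9-O6 bond order of 1.39.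

Which partner gives electrons? The substrate has given up electron density at the saddle point, and the fluorophenyl nitrile oxide has taken up electron density at the saddle point.

How high is the step? The climb comes out as an activation barrier of 21.5 kcal/mol. The blind guess of 15.0 kcal/mol for the barrier came out 6.5 kcal/mol too low. The start is one located arrangement of the partners, in one conformer, which need not be the lowest.

And the product side? There the calculation finds an energy of reaction of -40.7 kcal/mol from the first minimum to the last.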